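The drawing alone vouches for this much: `COC(=O)[c:4]1[n:3][n:1][cH:11][n:9][n:2]1.CC(C)(C)[C:8]#[CH:7]>>COC(=O)[C@:4]12[N:3]=[N:1][C@H:11]([N:9]=[N:2]1)[CH:7]=[C:8]2C(C)(C)C`. The ring on the left has six atoms, four of them nitrogen. C4 bears the ester group and has N2 and N3 beside it; C11, opposite, bears a hydrogen and has N1 and N9 beside it. On the alkyne, C8 bears the tert-butyl group and C7 a hydrogen. Two bonds form, C4-C8 and C11-C7. The step drawn here, read from left to right, is a Diels-Alder reaction of an azine with an alkyne.

What has to be known? How high is the barrier of this step, and what exactly does "the barrier" mean: which kind of energy, counted from where, at which level, in which medium? Each of those has to be fixed ahead of any number. Unless something else is named, barriers are counted from the separated molecules and given in electronic energy, in the gas phase, at ωB97M-V/def2-TZVP//B3LYP-D3(BJ)/def2-SVP. On that footing the step has a barrier that comes to 18.5 kcal/mol above the separated molecules, in electronic energy at ωB97M-V/def2-TZVP//B3LYP-D3(BJ)/def2-SVP in the gas phase.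

Is bare electronic energy enough? Vibrations are the next thing to ask about. The calculation finds a barrier that comes to 19.6 kcal/mol above the separated molecules, in electronic energy with zero-point energy at ωB97M-V/def2-TZVP//B3LYP-D3(BJ)/def2-SVP in the gas phase. Enthalpy brings a barrier that comes to 19.0 kcal/mol above the separated molecules, in enthalpy at ωB97M-V/def2-TZVP//B3LYP-D3(BJ)/def2-SVP in the gas phase. What of free energy? The harmonic treatment brings a barrier that comes to 33.3 kcal/mol above the separated molecules, in free energy (harmonic, 1 atm) at ωB97M-V/def2-TZVP//B3LYP-D3(BJ)/def2-SVP in the gas phase. The treatment of the low modes brings a barrier that comes to 33.4 kcal/mol above the separated molecules, in free energy (low modes after Grimme, 1 atm) at ωB97M-V/def2-TZVP//B3LYP-D3(BJ)/def2-SVP in the gas phase. Both of these rest on a choice of reference. A standard state is the reference concentration at which each species is taken to stand, a fixed pressure for a gas and a fixed molarity for a dissolved species. The other reference brings a barrier that comes to 31.4 kcal/mol above the separated molecules, in free energy (harmonic, 1 M) at ωB97M-V/def2-TZVP//B3LYP-D3(BJ)/def2-SVP in the gas phase and a barrier that comes to 31.5 kcal/mol above the separated molecules, in free energy (low modes after Grimme, 1 M) at ωB97M-V/def2-TZVP//B3LYP-D3(BJ)/def2-SVP in the gas phase.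

And the level of theory, with the structures left alone? Keeping the structures of the saddle point and of the minima on both sides as B3LYP-D3(BJ)/def2-SVP gave them, the barrier in electronic energy above the separated molecules in the gas phase is 11.9 kcal/mol at B3LYP-D3(BJ)/def2-SVP, 15.8 kcal/mol at B3LYP-D3(BJ)/def2-TZVP, 16.8 kcal/mol at M06-2X/6-311+G(d,p), 17.5 kcal/mol at ωB97X-D/6-311+G(d,p) and 18.5 kcal/mol at ωB97M-V/def2-TZVP. What does each departure from the level of the geometry amount to? Set against B3LYP-D3(BJ)/def2-SVP, B3LYP-D3(BJ)/def2-TZVP//B3LYP-D3(BJ)/def2-SVP raises the barrier, counted from the separated molecules, by 3.9 kcal/mol; both barriers are in electronic energy in the gas phase. Set against B3LYP-D3(BJ)/def2-SVP, M06-2X/6-311+G(d,p)//B3LYP-D3(BJ)/def2-SVP raises the barrier, counted from the separated molecules, by 4.9 kcal/mol; both barriers are in electronic energy in the gas phase. Set against B3LYP-D3(BJ)/def2-SVP, ωB97X-D/6-311+G(d,p)//B3LYP-D3(BJ)/def2-SVP raises the barrier, counted from the separated molecules, by 5.6 kcal/mol; both barriers are in electronic energy in the gas phase.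

Does a continuum medium move the number? Acetonitrile is the first medium to ask about. At B3LYP-D3(BJ)/def2-SVP, in electronic energy, a conductor-like polarizable continuum model of acetonitrile in place of the gas phase moves the barrier, counted from the separated molecules, by 0.2 kcal/mol: the two values count as about the same. At B3LYP-D3(BJ)/def2-SVP, in electronic energy, the SMD (solvation model based on density) continuum model of acetonitrile in place of the gas phase raises the barrier, counted from the separated molecules, by 2.0 kcal/mol. Toluene is the second. At B3LYP-D3(BJ)/def2-SVP, in electronic energy, a conductor-like polarizable continuum model of toluene in place of the gas phase moves the barrier, counted from the separated molecules, by 0.3 kcal/mol: the two values count as about the same. At B3LYP-D3(BJ)/def2-SVP, in electronic energy, the SMD (solvation model based on density) continuum model of toluene in place of the gas phase raises the barrier, counted from the separated molecules, by 3.0 kcal/mol.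

Where does the step lead? This path has a -30.2 kcal/mol reaction energy between the minima at the two ends of the path, in electronic energy at B3LYP-D3(BJ)/def2-SVP in the gas phase. The same path has a -32.2 kcal/mol reaction energy between the minima at the two ends of the path, in electronic energy at ωB97M-V/def2-TZVP//B3LYP-D3(BJ)/def2-SVP in the gas phase.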